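Only the drawn reaction lay before the forecaster: `Fc1cc(F)cc([C:5]2=[CH:9][C@@H:6]([B:8]3OCCO3)[CH:4]=[CH:2]2)c1>>Fc1cc(F)cc([C:5]2=[CH:2][C@H:4]([B:8]3OCCO3)[CH:6]=[CH:9]2)c1`. The bonds that change, the level and the medium were also in view, while every number of the calculation stayed hidden. Both sides show a five-membered carbon ring that bears a difluorophenyl group and a boryl group, and the boron of that group carries two ring oxygens. Neither side carries a formal charge. On the left B8 sits on C6, the saturated ring carbon, and on the right it sits on the neighbouring carbon C4. The difluorophenyl group stays on C5 throughout. B8-C4 forms and B8-C6 breaks. C4-C2 drops to a single bond, C5-C9 drops to a single bond, C2-C5 rises to a double bond and C6-C9 rises to a double bond.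

As drawn, from left to right, this step is a [1,5]-sigmatropic shift of a boryl group around a cyclopentadiene ring.

The two sides of this step are mirror images of one molecule, which a drawing without stereo marks does not show: the step is degenerate.

The forecaster reasoned that the two minima were the same compound by symmetry. A thermoneutral rearrangement in a single concerted step should have a central transition state with B8 bridging C4 and C6 symmetrically. The forecaster expected the empty p orbital on boron to make the migration easy. The diene should donate into that orbital as B8-C6 stretched. The forecaster thought that the electrons of the breaking bond would flow into the ring and give a three-centre arrangement in place of a real carbanion. Lone pairs on the two oxygens should partly fill the same orbital and should make the bridging less favourable. The forecaster judged that the difluorophenyl group on C5 would offset part of that penalty by stabilising negative charge in the ring. Both partial bonds to boron should be stretched past a normal boron-carbon single bond, and the forecaster expected B8-C4 and B8-C6 to be equal.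

The calculation locates a saddle point with a single imaginary frequency of 387i cm-1, and the path runs in one stage. What are the distances to boron at this point? On the side of C6 the optimised structures have B8-C6 at 1.58 Å at the reactant end of the path and B8-C6 at 1.77 Å at the transition state. The forecast of 1.92 Å for B8-C6 is 0.15 Å longer than the calculated value and counts as a hit. On the side of C4 the optimised structures have B8-C4 at 1.58 Å at the product end of the path and B8-C4 at 1.78 Å at the transition state. The forecast of 1.92 Å for B8-C4 is 0.14 Å longer than the calculated value and counts as a hit.

How far have the bonds come at the saddle point? For this question, bond orders are Wiberg bond orders in the IAO basis and charges are IAO charges, at B3LYP-D3(BJ)/def2-SVP. The two bonds to boron stand at a B8-C6 bond order of 0.51 at the transition state and a B8-C4 bond order of 0.50. The two ring bonds drawn double on the right show a C6-C9 bond order of 1.30 and a C2-C5 bond order of 1.39. The two drawn double on the left show a C4-C2 bond order of 1.32 and a C5-C9 bond order of 1.40. B8-C6 has covered 45% of the way to its product bond order, and B8-C4 has covered 53% of the way to its product bond order. The two forming and breaking bonds have made 49% of their change in bond order on average, and the path has a synchronicity of 0.91 at the transition state. The blind forecast that the transition state would be central holds: the saddle point is central. B8-C4 at the transition state, 1.78 Å, and B8-C6, 1.77 Å, are about the same. B8-C4 makes up 52% of the stretching of the two forming and breaking bonds in the imaginary mode, and B8-C6 makes up 48% of the stretching of the two forming and breaking bonds in the imaginary mode.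

The energy of the step comes next, and unless something else is named, barriers are counted from the reactant at its lowest located minimum and given in electronic energy, in the gas phase, at ωB97M-V/def2-TZVP//B3LYP-D3(BJ)/def2-SVP. The balance of the two ends is a reaction energy that comes to -0.1 kcal/mol between the reactant and the product, each at its lowest located minimum, in electronic energy at ωB97M-V/def2-TZVP//B3LYP-D3(BJ)/def2-SVP in the gas phase. The surrounding medium is a further question. Going from the gas phase to the SMD (solvation model based on density) continuum model of acetonitrile at B3LYP-D3(BJ)/def2-SVP, in electronic energy, moves the barrier, counted from the reactant at its lowest located minimum, by 0.4 kcal/mol: the two values count as about the same. Going from the gas phase to the SMD (solvation model based on density) continuum model of toluene at B3LYP-D3(BJ)/def2-SVP, in electronic energy, moves the barrier, counted from the reactant at its lowest located minimum, by 0.2 kcal/mol: the two values count as about the same. How high is the barrier itself? The barrier in electronic energy above the reactant at its lowest located minimum in the gas phase, always with the saddle point and the minima on both sides as optimised at B3LYP-D3(BJ)/def2-SVP, comes to 13.4 kcal/mol at B3LYP-D3(BJ)/def2-SVP, 11.2 kcal/mol at M06-2X/6-31G(d), 12.1 kcal/mol at M06-2X/def2-TZVP, 10.1 kcal/mol at PBE0-D3(BJ)/def2-SVP and 13.3 kcal/mol at ωB97M-V/def2-TZVP. The blind forecast of 17.0 kcal/mol for the barrier in electronic energy above the reactant at its lowest located minimum at ωB97M-V/def2-TZVP//B3LYP-D3(BJ)/def2-SVP in the gas phase lies 3.7 kcal/mol over the calculated value.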